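The ring of `C[C:8]1=[C:3](c2cccnc2)[CH2:6][O:4][S@:2](=O)[CH2:9]1` has six members: C8, C3, C6, O4, S2 and C9. A methyl group sits on C8 and a pyridine ring sits on C3, and these two carbons share the double bond of the ring. C6 and C9 are methylene carbons: C6 is bonded to O4, and C9 is bonded to S2. S2 also carries a doubly bonded oxygen outside the ring, and the whole is a cyclic sulfinate ester. Its partner `C[C:8]1=[C:3](c2cccnc2)[CH2:6][O:4][S@@:2](=O)[CH2:9]1` has the same connections and the opposite configuration at S2; the two starting structures differ there alone.

Both undergo the same change, drawn as `C[C:8]1=[C:3](c2cccnc2)[CH2:6][O:4][S@:2](=O)[CH2:9]1>>C[C:8]([C:3](c1cccnc1)=[CH2:6])=[CH2:9].O=[S:2]=[O:4]`. C9-S2 breaks and C6-O4 breaks in the same step. C8-C3 drops to a single bond, while C9-C8 and C3-C6 each rise to a double bond, and O4-S2 rises to a double bond as well. What remains of the carbon skeleton is the diene `[CH2:9]=[C:8](C)[C:3](=[CH2:6])c1cccnc1`, with the methyl group on C8 and the pyridine ring on C3, beside sulfur dioxide, `O=S=O`. The bonds therefore give no fork, and the two paths are told apart by name. As drawn, the exo path starts from the first of the two ring structures and the endo path from the second, but these structures are mirror images, and either enantiomer can take either path. On each path the reacting atoms form a ring of six atoms at the transition state.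

The forecaster assumed that the methyl group and the pyridine ring would help the forming diene equally on both paths. It reasoned that the oxygen outside the ring would make the difference. The forecaster pictured this oxygen over the developing diene on the endo path. Its lone pairs should there find an attractive contact with the positive end of the developing allylic fragments. On the exo path the forecaster expected that this contact would be lost. The lone pair on sulfur would then lie over the forming pi system, and that arrangement should be repulsive. The pyridine ring was expected to enlarge the pi surface within reach of the endo oxygen. The forecaster expected that the endo transition state would lie below the exo one, and it judged how wide that gap would be.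

Unless the sentence names something else, read every energy as electronic energy at ωB97M-V/def2-TZVP on geometries from B3LYP-D3(BJ)/def2-SVP in the gas phase and every barrier as measured from the reactant at its lowest located minimum. The blind forecast that the endo path would have the lower barrier holds: the barrier in electronic energy above the reactant at its lowest located minimum at ωB97M-V/def2-TZVP//B3LYP-D3(BJ)/def2-SVP in the gas phase on the exo path, 26.8 kcal/mol, is higher than that on the endo path, 22.7 kcal/mol. As for the size of the gap, the blind forecast of 2.0 kcal/mol for the gap by which the endo path would lie below the other, both barriers taken in electronic energy above the reactant at its lowest located minimum at ωB97M-V/def2-TZVP//B3LYP-D3(BJ)/def2-SVP in the gas phase, came out 2.1 kcal/mol too small. In the calculation, the barrier in electronic energy above the reactant at its lowest located minimum at ωB97M-V/def2-TZVP//B3LYP-D3(BJ)/def2-SVP in the gas phase of the endo path lies 4.1 kcal/mol below that of the exo path, and the endo path is favoured over the exo path, of the paths computed.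

The next question is how far each path has come at its saddle point, and what distinguishes the two saddle points. The bond orders are of Wiberg's kind, in the IAO basis and the charges are IAO charges, at B3LYP-D3(BJ)/def2-SVP. The transition state is central in both paths. The two paths are about the same in the mean share of their change in bond order that the two breaking bonds have made, the charge on C9, the charge on C6, the charge on O4 and the synchronicity, all at the transition state. The charge on S2 at the exo transition state, 1.24 e, is more negative than that at the endo transition state, 1.27 e.

Both paths end at the same pair of molecules, the diene and sulfur dioxide. The reaction energy in electronic energy between the separate, relaxed molecules of the two sides at ωB97M-V/def2-TZVP//B3LYP-D3(BJ)/def2-SVP in the gas phase on the exo path, 10.3 kcal/mol, and that on the endo path, 10.3 kcal/mol, are about the same. The optimisations themselves supply a second pair of barriers, and the barrier in electronic energy above the reactant at its lowest located minimum at B3LYP-D3(BJ)/def2-SVP in the gas phase on the exo path, 21.2 kcal/mol, is higher than that on the endo path, 17.7 kcal/mol.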